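`[Cl:6][C:2][Cl:5].CC(C)(C(F)(F)F)[C:7]#[CH:4]>>CC(C)(C(F)(F)F)[C:7]1=[CH:4][C:2]1([Cl:6])[Cl:5]`

`[Cl:6][C:2][Cl:5].Cc1ccc(C(C)(C)[C:7]#[CH:4])cc1>>Cc1ccc(C(C)(C)[C:7]2=[CH:4][C:2]2([Cl:6])[Cl:5])cc1`

The pair shown is made of two reactions of a single class: each time, from left to right as drawn, an addition of a singlet carbene to an alkyne (a cyclopropene forms).

Same in both reactions: the left-hand side is two separate molecules, the carbene and a terminal alkyne. In the carbene, C2 carries Cl5 and Cl6. In the alkyne, C4 is the end carbon and carries a hydrogen, and C7 is the inner carbon, bonded to a carbon with two methyl groups on it. The right-hand side of each reaction is one molecule with a three-membered ring. The atoms of that ring are C2, C4 and C7, and C2 bears Cl5 and Cl6. Bonds to note: C2-C4 and C2-C7 are present on the right-hand side and absent on the left-hand side. C4-C7 is a triple bond on the left-hand side and a double bond on the right-hand side. No pair of bonded atoms comes apart as drawn. The one change between the two: the trifluoromethyl member has a trifluoromethyl group on the carbon bonded to C7, and the 4-methylphenyl member has a 4-methylphenyl group in that same place, attached through a ring carbon. On both sides of each reaction the changed group stands further off, one atom removed from C7.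

In the solvent model no structure is relaxed again: reactants and products stand as optimised in the gas phase; neither the kind of energy nor the level changes: each number is an electronic reaction energy at B3LYP-D3(BJ)/def2-SVP; a difference of 1.0 kcal/mol or less is too close to call; above that, the lower reaction energy is the more negative or less positive one; for both members the reaction energy is taken between the separate, relaxed molecules of the two sides, right-hand side less left-hand side.

In the gas phase, -74.4 kcal/mol is computed as the reaction energy of the trifluoromethyl member, -74.8 kcal/mol as that of the 4-methylphenyl member: too close to call, the difference being 0.4 kcal/mol.

In a conductor-like polarizable continuum model of acetonitrile the trifluoromethyl member shows a reaction energy of -73.3 kcal/mol, the 4-methylphenyl member one of -74.5 kcal/mol: a difference of 1.2 kcal/mol, and the 4-methylphenyl member lies lower.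

Run the 4-methylphenyl member's reaction forwards and the trifluoromethyl member's backwards, on paper: the energy of that exchange is the 4-methylphenyl member's reaction energy less the trifluoromethyl member's.

The shifts from the gas phase to the conductor-like model of acetonitrile are +1.1 kcal/mol (the trifluoromethyl member) and +0.3 kcal/mol (the 4-methylphenyl member): the difference goes from -0.4 kcal/mol to -1.2 kcal/mol, a change of 0.8 kcal/mol.

From 135 reactions of this class 177 pairs were formed and counted: this change of medium shifts a reaction energy by 0.4 kcal/mol and the difference within a pair by 0.3 kcal/mol, median sizes; in eight pairs out of ten the difference changes by at most 0.7 kcal/mol; a lower member can be named in the gas phase in 79 pairs: in the conductor-like model of acetonitrile the same member is lower in 67, the other in none, and the call is too close in 12; the pairs counted for the class include this pair.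

For one more pair from the class, the difference in the gas phase serves as the estimate in the conductor-like model of acetonitrile, to within 0.7 kcal/mol eight times out of ten; of the 79 ranked pairs the ranking survives in 67; for a single reaction energy the median shift is 0.4 kcal/mol: above a difference's 0.3 kcal/mol, yet under twice that; what is measured is the change of medium, not the error of the continuum model.

For this pair the rule is off by 0.8 kcal/mol, a miss outside the 0.7 kcal/mol that covers eight pairs in ten; the call is too close in the gas phase; in the conductor-like model of acetonitrile the lower reaction energy belongs to the 4-methylphenyl member.

How often such an estimate holds was counted on some computed cases of the class; for further cases it may hold less often.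

With the geometries unchanged, a better level, ωB97M-V/def2-TZVP, gives gas-phase reaction energies of -68.4 kcal/mol for the trifluoromethyl member and -68.7 kcal/mol for the 4-methylphenyl member.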